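`C/[N:6]=[N+:8](\C)[N-:2]C(=O)C(F)(F)F.C1CC1[CH:5]=[CH2:1]`

N6-C1 and N2-C5 are the two bonds you have to make in `C/[N:6]=[N+:8](\C)[N-:2]C(=O)C(F)(F)F.C1CC1[CH:5]=[CH2:1]>>C[N:6]1[N:8](C)[N:2](C(=O)C(F)(F)F)[C@H:5](C2CC2)[CH2:1]1`. And which bonds have to break? None as drawn: N6-N8 drops to a single bond, and C1-C5 drops to a single bond. The step drawn here, read from left to right, is a 1,3-dipolar cycloaddition of an azimine to an alkene. Now take the two molecules in turn. What is the azimine here? It is a chain of three nitrogens, N6, N8 and N2, with a double bond between N6 and N8. N6, at one end of the chain, bears a methyl group. N8, the middle atom, bears a second methyl group and a formal positive charge. N2, at the other end, bears a formal negative charge and a trifluoroacetyl group, that is, a carbonyl carbon with a trifluoromethyl group on it. And the alkene? Its double bond joins C1 and C5. C1 is a methylene end with two hydrogens, and C5 bears one hydrogen and a cyclopropyl group, a three-membered carbon ring. What is new in the product? You now have a five-membered ring of three nitrogens and two carbons, and it carries no formal charge. Each nitrogen in it has three single bonds, C1 is a ring methylene, and C5 is a stereocentre. In this class two molecules meet at the saddle point; its barriers here are measured from the separated molecules, at B3LYP-D3(BJ)/def2-SVP, gas phase, on that level's own geometries and harmonic frequencies. The energy that vibrations keep at absolute zero, the zero-point energy, differs between starting point and saddle point: that difference is added to the electronic barrier. In electronic energy the barrier is 4.0 kcal/mol, with zero-point energy 5.4 kcal/mol: this step's correction comes to +1.4 kcal/mol. Over 198 counted steps of the class: a median correction of +1.6 kcal/mol, +1.2 kcal/mol to +2.0 kcal/mol for four in five; this step's correction lies inside that range. The rule to carry over: electronic barrier plus 1.6 kcal/mol gives the barrier with zero-point energy, within 0.4 kcal/mol for at least four in five counted steps. Applied here the rule yields 5.6 kcal/mol, the calculation 5.4 kcal/mol; that leaves 0.2 kcal/mol, which is inside the margin. On the same geometries the more reliable ωB97M-V/def2-TZVP gives this step an electronic barrier of 11.1 kcal/mol.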